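`Fc1ccc(-c2ccccc2[C:6]2=[CH:4][C:8](=[O:9])[C:3](=[O:7])[O:2]2)cc1`

The reactant is drawn as a five-membered ring that holds two adjacent carbonyl groups. C3 carries the oxygen O7 and stands between the ring oxygen O2 and C8. C8 carries the oxygen O9 and is joined to C4, a carbon with one hydrogen that is double-bonded to C6, and C6 bears the biaryl group with its fluorine. The step as drawn is `Fc1ccc(-c2ccccc2[C:6]2=[CH:4][C:8](=[O:9])[C:3](=[O:7])[O:2]2)cc1>>Fc1ccc(-c2ccccc2[C:6]([CH:4]=[C:8]=[O:9])=[O:2])cc1.[C-:3]#[O+:7]`. The step drawn here, read from left to right, is a loss of carbon monoxide from a furan-2,3-dione to an alpha-oxoketene.

Two bonds break, O2-C3 and C3-C8, and C3 leaves with O7 as carbon monoxide. In the drawn structures O2-C6 rises to a double bond, C8-C4 rises to a double bond, C3-O7 rises to a triple bond, and C4-C6 drops to a single bond.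

The forecaster reasoned that C3-C8 should be the weaker bond because it joins two carbonyl carbons. The forecaster argued that O2-C3 would be reinforced by lone-pair donation from the oxygen. It expected C3-C8 to lengthen first and O2-C3 to follow. The forecaster concluded that both changes would pass over a single saddle in one stage. The forecaster pictured the transition state roughly midway, with C3-C8 extended and O2-C3 only partly stretched. The forecaster reasoned that the step should go on moderate heating, and it guessed the barrier from that.

For the path that the calculation traces, energies are given in electronic energy at B3LYP-D3(BJ)/def2-SVP in the gas phase, unless something else is named, and a barrier is counted from the minimum at the reactant end of the path. Throughout, by bond order is meant the Wiberg bond order in the IAO basis.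

The two bonds to watch are O2-C3 and C3-C8. For this pair, at 1% of the stretch of the path in which the bonds change the electronic energy at B3LYP-D3(BJ)/def2-SVP in the gas phase is 5.7 kcal/mol above the minimum at the reactant end of the path, with O2-C3 at 1.46 Å (bond order 0.89), C3-C8 at 1.62 Å (0.84).

Where does the transition state lie? The transition state comes at 47% of the stretch of the path in which the bonds change. The blind forecast that the transition state would be central does not hold: judged by how far the bond changes have come, the transition state is late.

How high is the climb to that saddle point? The climb comes out as a barrier of 28.4 kcal/mol in electronic energy above the minimum at the reactant end of the path at B3LYP-D3(BJ)/def2-SVP in the gas phase. Beside it stands a barrier of 27.9 kcal/mol in electronic energy above the minimum at the reactant end of the path at ωB97M-V/def2-TZVP//B3LYP-D3(BJ)/def2-SVP in the gas phase. The blind forecast of 27.0 kcal/mol for the barrier in electronic energy above the minimum at the reactant end of the path at B3LYP-D3(BJ)/def2-SVP in the gas phase came out 1.4 kcal/mol too low, which counts as a hit.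

Do O2-C3 and C3-C8 change together or one after the other? The blind forecast that C3-C8 would change before O2-C3 along the path does not hold: along the path C3-C8 lags behind O2-C3. In the calculation, O2-C3 reaches half of its change at 26% of the stretch of the path in which the bonds change, and C3-C8 reaches half of its change at 42% of that stretch. At the saddle point itself, O2-C3 is further along than C3-C8 at the transition state. As for the shape of the whole path, the blind forecast that the path would run in one stage holds: the path runs in one stage.

Turning again to O2-C3 and C3-C8, at 100% of the stretch of the path in which the bonds change the electronic energy at B3LYP-D3(BJ)/def2-SVP in the gas phase is 22.6 kcal/mol above the minimum at the reactant end of the path, with O2-C3 at 2.49 Å (bond order 0.07), C3-C8 at 2.74 Å (0.04).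

The point at 100% of that stretch is not the path's end: its energy stands 4.4 kcal/mol above the minimum at the product end of the path. The calculation finds an 18.2 kcal/mol reaction energy in electronic energy between the minima at the two ends of the path at B3LYP-D3(BJ)/def2-SVP in the gas phase.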